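`C/[N:6]=[N+:5](\C)[N-:3]c1ccccc1.Cl[C:7]#[CH:1]>>C[N:6]1[N:5](C)[N:3](c2ccccc2)[CH:1]=[C:7]1Cl`

`C/[N:6]=[N+:5](\C)[N-:3]c1ccccc1F.Cl[C:7]#[CH:1]>>C[N:6]1[N:5](C)[N:3](c2ccccc2F)[CH:1]=[C:7]1Cl`

The two reactions shown share their class: either one, taken from left to right as drawn, is a 1,3-dipolar cycloaddition of an azimine to an alkyne.

One change separates the two drawings: the phenyl member has a plain phenyl ring on N3, and the 2-fluorophenyl member has a fluorine on that ring, on the ring carbon next to the one bonded to N3. The phenyl member has a hydrogen at that position.

Left-hand side, for both members: two separate molecules. One is the azimine, a chain of three nitrogens, N6, N5 and N3. N6 has a methyl group and a double bond to N5; N5 has a methyl group and the formal plus charge; N3 has the formal minus charge and the aryl ring. The other is the alkyne, with chlorine on C7, hydrogen on C1 and a triple bond between them.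

Right-hand side: one molecule, with a five-membered ring running N6, N5, N3, C1, C7 and no formal charges.

Note to self on the bonds, same in both members. New on the right: N6-C7 and N3-C1. Nothing is lost outright, but N6-N5 drops to a single bond, and C7-C1, triple on the left, is a double bond in the ring.

Placement of the change: on each side the aryl ring is bonded directly to N3, one end of the new bond N3-C1. The fluorine is further off, separated from N3 by two ring carbons.

Which member has the lower, that is the more negative, reaction energy is said only for differences above 1.0 kcal/mol; the reaction energies compared are electronic ones, from the single level B3LYP-D3(BJ)/def2-SVP; structures are not part of the comparison: reactants and products are the gas-phase ones in both media; right-hand side less left-hand side, taken between the separate, relaxed molecules of the two sides: that is either member's reaction energy.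

For the reaction energy in the gas phase the calculation returns -61.5 kcal/mol for the phenyl member and -63.5 kcal/mol for the 2-fluorophenyl member; the difference comes to 2.0 kcal/mol, and the lower value belongs to the 2-fluorophenyl member.

The reaction energies in a conductor-like polarizable continuum model of acetonitrile are -57.2 kcal/mol (the phenyl member) and -57.1 kcal/mol (the 2-fluorophenyl member): a difference of 0.1 kcal/mol, too close to call.

Run the 2-fluorophenyl member's reaction forwards and the phenyl member's backwards, on paper: the energy of that exchange is the 2-fluorophenyl member's reaction energy less the phenyl member's.

As the medium changes, the phenyl member's reaction energy shifts by +4.3 kcal/mol, the 2-fluorophenyl member's by +6.4 kcal/mol; with its sign, the difference is -2.0 kcal/mol before and +0.1 kcal/mol after the change, 2.1 kcal/mol apart.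

Within the class (570 counted pairs from 377 reactions), the median sizes are 6.7 kcal/mol for the shift of a reaction energy and 1.4 kcal/mol for the change of a difference; in eight pairs out of ten the change stays at 3.1 kcal/mol or less; for the 447 pairs that can be ranked in the gas phase, the ranking in the conductor-like model of acetonitrile is the same in 399, reversed in 4 and too close to call in 44; that count includes this pair.

If a further pair from the class is to be judged, no correction is applied: the difference in the gas phase is taken over in the conductor-like model of acetonitrile, and eight times out of ten that misses by 3.1 kcal/mol or less; the lower member stays the lower in 399 of 447 pairs that can be ranked; one reaction energy alone shifts by 6.7 kcal/mol in the median, at least double the 1.4 kcal/mol of a difference; the accuracy of the continuum model is not what these counts test.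

Carried over unchanged, this pair's difference would be off by 2.1 kcal/mol, within the 3.1 kcal/mol allowed; in the gas phase the lower reaction energy belongs to the 2-fluorophenyl member; in the conductor-like model of acetonitrile the call is too close.

How often such an estimate holds was counted on some computed cases of the class; for further cases it may hold less often.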